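Look at the step as drawn and read the groups off it: `O=C1CC[N+:2](=[CH2:5])[N-:9]1.CO/[CH:6]=[CH:1]/C>>CO[C@@H:6]1[CH2:5][N:2]2CCC(=O)[N:9]2[C@H:1]1C`. On the left, C5 is a methylene end, bonded to N2, which carries the formal positive charge. N2 is bonded to N9, which carries the formal negative charge, and N9 stands next to a carbonyl carbon. These two nitrogens sit in a five-membered ring that also holds two methylene groups. What about the second molecule? Its alkene joins C6, which bears a methoxy group, to C1, which bears a methyl group. As drawn, from left to right, this step is a 1,3-dipolar cycloaddition of an azomethine imine to an alkene.

Which bonds have to change? Compare the two sides. C5-C6 forms, and N9-C1 forms. C5-N2 drops to a single bond. C6-C1 drops to a single bond as well. The product, as drawn, has two fused five-membered rings that share a nitrogen-nitrogen bond.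

The calculation locates a saddle point of exo shape, with the methyl group as the reference. That saddle point and the minima on both sides were optimised at B3LYP-D3(BJ)/def2-SVP in the gas phase, and every other level here is a single point on those geometries. So you have three questions. How high is the barrier at each level? What reaction energy does each level give? And how far does each of the other levels stand from the geometry's own?

Energies are given in electronic energy at B3LYP-D3(BJ)/def2-SVP in the gas phase and a barrier is counted from the separated molecules, unless something else is named. Start with the level of the geometry: for this saddle point you have a barrier of 7.8 kcal/mol at B3LYP-D3(BJ)/def2-SVP in the gas phase, in electronic energy, above the separated molecules. Take the next level, and the saddle point comes out with a barrier of 10.6 kcal/mol at M06-2X/6-311+G(d,p)//B3LYP-D3(BJ)/def2-SVP in the gas phase, in electronic energy, above the separated molecules. The remaining level shows a barrier of 11.7 kcal/mol at ωB97X-D/6-311+G(d,p)//B3LYP-D3(BJ)/def2-SVP in the gas phase, in electronic energy, above the separated molecules.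

Now look at the whole step, from the two molecules to the product. You begin with a -40.5 kcal/mol reaction energy at B3LYP-D3(BJ)/def2-SVP in the gas phase, in electronic energy, between the separate, relaxed molecules of the two sides. The second level in line brings a -43.5 kcal/mol reaction energy at M06-2X/6-311+G(d,p)//B3LYP-D3(BJ)/def2-SVP in the gas phase, in electronic energy, between the separate, relaxed molecules of the two sides. The third brings a -44.2 kcal/mol reaction energy at ωB97X-D/6-311+G(d,p)//B3LYP-D3(BJ)/def2-SVP in the gas phase, in electronic energy, between the separate, relaxed molecules of the two sides.

Back to the barrier, then, and to your third question. Take the levels in the same order once more. Set against B3LYP-D3(BJ)/def2-SVP, M06-2X/6-311+G(d,p)//B3LYP-D3(BJ)/def2-SVP raises the barrier, counted from the separated molecules, by 2.8 kcal/mol; both barriers are in electronic energy in the gas phase. And for the remaining level, set against B3LYP-D3(BJ)/def2-SVP, ωB97X-D/6-311+G(d,p)//B3LYP-D3(BJ)/def2-SVP raises the barrier, counted from the separated molecules, by 3.9 kcal/mol; both barriers are in electronic energy in the gas phase.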